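A: On seeing `N[CH2:3][CH:7](O)[CH:5](N)[CH:1]=O` drawn beside `N/C=C/O` and `NCC=O`, the forecaster thought of a four-centre exchange. The forecaster reasoned that two sigma bonds would be given up for one sigma bond and one pi bond inside a small ring.

B: Let me read the drawing myself. C3-C1 forms, C7-C3 breaks, C5-C1 breaks, and the four labelled carbons make a ring of four atoms at the saddle point. What did it make of the barrier?

A: The forecaster argued that such a cyclic array of electrons would lack good stabilisation, so it expected a high barrier. It thought the hydroxyl group and the amino group would help a little by lone-pair donation into the forming pi system, and it expected that help to leave the array disfavoured.

B: And the position of the transition state?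

A: The forecaster reasoned that all three bonds would be carbon-carbon bonds of like strength, so it expected a roughly synchronous and central saddle point.

B: The two breaking bonds?

A: Both should be stretched yet not severed, in the forecaster's view. The forecaster held that the amino group would aid the cleavage of one of them. It guessed a slightly greater stretch for the other bond, the one at the carbon that bears the hydroxyl group.

B: Now the geometry as calculated.

A: The saddle point shows lengths of 2.03 Å for C3-C1 and 2.49 Å for C7-C3 and 1.66 Å for C5-C1 at the transition state. Of the two breaking bonds, C5-C1 at the transition state, 1.66 Å, is shorter than C7-C3, 2.49 Å.

B: How far has each bond changed? Say what a bond order means here.

A: Here bond orders are Wiberg bond orders in the IAO basis and charges are IAO charges, at B3LYP-D3(BJ)/def2-SVP on the data set's geometries. On the breaking pair: C7-C3 stands at 82% of its change in bond order at the transition state, and C5-C1 stands at 24% of its change in bond order. For the forming bond, C3-C1 stands at 52% of its change in bond order. Over the set, the three forming and breaking bonds have made 53% of their change in bond order on average. With C7-C3 well ahead of C5-C1, the saddle point is less synchronous than the forecaster expected.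

B: Any charge on the ring atoms?

A: The calculation gives -0.30 e on C3 and 0.23 e on C7.

B: Then the energies. State the convention.

A: For what comes next, unless something else is named, an energy here is an electronic energy at B3LYP-D3/TZVP in the gas phase, and a barrier is counted from the reactant as the data set optimised it on its own. The energies are the RGD1 data set's own, at B3LYP-D3/TZVP; the set assigned the saddle point to this reaction with a trained classifier and reports no path followed from it at a DFT level; bond orders and charges are ours, at B3LYP-D3(BJ)/def2-SVP on the data set's geometries. The calculation gives a barrier of 79.3 kcal/mol in electronic energy at B3LYP-D3/TZVP in the gas phase (above the reactant as the data set optimised it on its own).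

B: And the two sides against each other?

A: The calculation gives a reaction energy of 26.3 kcal/mol in electronic energy at B3LYP-D3/TZVP in the gas phase (between the molecules of the two sides, each as the data set optimised it on its own). For the back reaction it gives a reverse barrier of 53.0 kcal/mol in electronic energy at B3LYP-D3/TZVP in the gas phase (above the separate products, each as the data set optimised it on its own).

B: Go through the guesses one at a time. The height?

A: On the height, the blind forecast of 62.0 kcal/mol for the barrier in electronic energy at B3LYP-D3/TZVP in the gas phase (above the reactant as the data set optimised it on its own) came out 17.3 kcal/mol too low.

B: The position?

A: On the position, the blind forecast that the transition state would be central holds: the transition state is central.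

B: The two lengths?

A: For the bond at the hydroxyl-bearing carbon, the blind forecast of 2.20 Å for C7-C3 at the transition state came out 0.29 Å too short. For the bond at the aldehyde carbon, the forecast of 2.10 Å for C5-C1 came out 0.44 Å too long.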